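Let us start with what is on the board: `Cc1ccc([C:1]#[N+:8][CH-:2]/[CH:9]=[CH:3]\[CH3:7])cc1>>Cc1ccc(/[CH:1]=[N:8]/[CH:2]=[CH:9]\[CH:3]=[CH2:7])cc1`. We read the left side from the ring. A benzene ring, with a methyl group para to the reacting chain, carries C1, the nitrile carbon, and C1 is triply bonded to N8. N8 is drawn with a plus. It is joined to C2, a carbon with one hydrogen, drawn with a minus. C2 is joined to C9, C9 is double-bonded to C3, and C3 carries C7, a methyl group that stands cis to C2 across that double bond.

As drawn, from left to right, this step is a [1,6] shift of hydrogen from a methyl group, cis to the dipole on the far carbon of the vinyl group, to the nitrile carbon of a C-vinyl nitrile ylide, giving a 2-azatriene.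

So H7, one of the three hydrogens on C7, has to travel to C1. H7-C1 forms and H7-C7 breaks. The chain changes in the same step: C7-C3 rises to a double bond, C3-C9 drops to a single bond, C9-C2 rises to a double bond, and C1-N8 drops from a triple to a double bond. The plus and the minus are gone from the right side.

Now our questions. What does the transition state look like, how far has each bond to H7 come there, and how high is the climb? One convention for what comes: by bond order is meant the Wiberg bond order in the IAO basis, by charge the IAO charge, at B3LYP-D3(BJ)/def2-SVP.

The transition state has a single imaginary frequency of 1087i cm-1, and its structure shows H7-C1 at 1.44 Å and H7-C7 at 1.30 Å at the transition state. And the two ends of the reaction? The minima show an H7-C7 distance of 1.10 Å at the reactant end of the path and an H7-C1 distance of 1.11 Å at the product end of the path.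

How far has each bond come in bond order? H7-C1 has made 41% of its change in bond order at the transition state, and H7-C7 has made 43% of its change in bond order. Which of the two stands further along? At the transition state, H7-C7 and H7-C1 are about equally far along. Where, then, does this structure lie between reactant and product? On average the two forming and breaking bonds stand at 42% of their change in bond order at the transition state, and the transition state is central. What about the path as a whole? The path runs in one stage.

What of the chain? The transition state has a bond order of 1.26 for C7-C3 at the transition state, a bond order of 1.56 for C3-C9 and a bond order of 1.30 for C9-C2. Beside them stands a bond order of 1.43 for C2-N8.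

Does H7 cross with a charge of its own? The calculation places a charge of 0.13 e on H7 at the reactant end of the path and a charge of 0.12 e on H7 at the transition state. And the receiving carbon? There we find a charge of -0.06 e on C1 at the reactant end of the path and a charge of 0.01 e on C1 at the transition state.

Now the energy. The setting, unless another is named: free energy (low modes after Grimme, 1 atm), ωB97M-V/def2-TZVP//B3LYP-D3(BJ)/def2-SVP, the gas phase, with a barrier measured from the minimum at the reactant end of the path. How high is the climb? It comes out as a 12.5 kcal/mol barrier at ωB97M-V/def2-TZVP//B3LYP-D3(BJ)/def2-SVP in the gas phase, in free energy (low modes after Grimme, 1 atm), above the minimum at the reactant end of the path. How much of that height depends on the method? Keeping the structures of the saddle point and of the minima on both sides as B3LYP-D3(BJ)/def2-SVP gave them, the barrier in free energy (low modes after Grimme, 1 atm) above the minimum at the reactant end of the path in the gas phase is 9.7 kcal/mol at B3LYP-D3(BJ)/def2-SVP, 10.7 kcal/mol at B3LYP-D3(BJ)/def2-TZVP, 12.1 kcal/mol at M06-2X/6-31G(d), 8.1 kcal/mol at PBE0-D3(BJ)/def2-SVP and 12.5 kcal/mol at ωB97M-V/def2-TZVP. And where does the step end? The calculation closes it with a reaction energy of -23.5 kcal/mol at ωB97M-V/def2-TZVP//B3LYP-D3(BJ)/def2-SVP in the gas phase, in free energy (low modes after Grimme, 1 atm), between the minima at the two ends of the path.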